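Drawn flat, `O[c:7]1[n:6][n:3][nH:8][cH:5]1` is a ring of five atoms: three nitrogens in a row, N6, N3 and N8, and two carbons, C7 and C5. C7 carries a hydroxyl group and is joined to N6. C5 carries a hydrogen and is joined to N8, which itself bears a hydrogen. N3 has ring neighbours alone.

What has to happen for this ring to fall into `[N-:6]=[N+:3]=[NH:8]` and `[CH:5]#[C:7]O`? The three nitrogens leave as one fragment and the two carbons as the other. C7-N6 breaks and C5-N8 breaks. The hydroxyl group stays on C7 and the hydrogen stays on N8, so no atom moves from one fragment to the other. In the carbon fragment, C7-C5 is drawn as a triple bond.

What does the arrangement at the top of the path look like? At the saddle point the reacting atoms form a ring of five atoms, made up of C7, N6, N3, N8 and C5. The saddle point and the minima on both sides of it were optimised at B3LYP-D3(BJ)/def2-SVP; each further level is a single point on those structures.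

Two things are open. How high does the saddle point stand when both ring bonds are given up in the same step? And how does that number differ between the levels?

A convention comes before any energy: unless something else is named, an energy here is an electronic energy at B3LYP-D3(BJ)/def2-SVP in the gas phase, and a barrier is counted from the minimum at the reactant end of the path.

How high is the climb at the level of the geometry? The calculation finds a barrier of 93.7 kcal/mol in electronic energy above the minimum at the reactant end of the path at B3LYP-D3(BJ)/def2-SVP in the gas phase.

What do the two other levels give on the same structures? The single points yield a barrier of 99.0 kcal/mol in electronic energy above the minimum at the reactant end of the path at M06-2X/def2-TZVP//B3LYP-D3(BJ)/def2-SVP in the gas phase. Next comes a barrier of 99.7 kcal/mol in electronic energy above the minimum at the reactant end of the path at ωB97M-V/def2-TZVP//B3LYP-D3(BJ)/def2-SVP in the gas phase.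

Where do the separated fragments lie against the ring? For the geometry's own level the computed value is a reaction energy of 71.7 kcal/mol in electronic energy between the minima at the two ends of the path at B3LYP-D3(BJ)/def2-SVP in the gas phase. The second level has a reaction energy of 71.3 kcal/mol in electronic energy between the minima at the two ends of the path at M06-2X/def2-TZVP//B3LYP-D3(BJ)/def2-SVP in the gas phase. The third has a reaction energy of 74.8 kcal/mol in electronic energy between the minima at the two ends of the path at ωB97M-V/def2-TZVP//B3LYP-D3(BJ)/def2-SVP in the gas phase.

How do the barriers stand against the geometry's own level? Taking the levels in the same order, set against B3LYP-D3(BJ)/def2-SVP, M06-2X/def2-TZVP//B3LYP-D3(BJ)/def2-SVP raises the barrier, counted from the minimum at the reactant end of the path, by 5.3 kcal/mol, both in electronic energy in the gas phase. Set against B3LYP-D3(BJ)/def2-SVP, ωB97M-V/def2-TZVP//B3LYP-D3(BJ)/def2-SVP raises the barrier, counted from the minimum at the reactant end of the path, by 6.0 kcal/mol, both in electronic energy in the gas phase.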